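The bonds to be made and broken are read from the labels of `FC(F)(F)[C:1]([CH:10]=[C:4]=[O:8])=[O:6].CS[C:2]#[CH:9]>>CS[c:2]1[o:6][c:1](C(F)(F)F)[cH:10][c:4](=[O:8])[cH:9]1`. The step drawn here, read from left to right, is a [4+2] cycloaddition of an alpha-oxoketene with an alkyne to a 4H-pyran-4-one.

The alpha-oxoketene is `FC(F)(F)[C:1]([CH:10]=[C:4]=[O:8])=[O:6]`. In it, C1 carries the trifluoromethyl group and the carbonyl oxygen O6, and a single bond joins C1 to C10. C10 bears one hydrogen and is doubly bonded to C4, the ketene carbon, which in turn is doubly bonded to O8. O6, C1, C10 and C4 thus make an unbranched run of four atoms, with O6 at one end and C4 at the other. The alkyne is `CS[C:2]#[CH:9]`, whose two carbons are joined by a triple bond: C2 carries the methylthio group through its sulfur, and C9 carries a hydrogen.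

Two bonds form, O6-C2 and C4-C9, and each ties one end of the four-atom run to one alkyne carbon. The pairing as drawn puts O6 on the sulfur-bearing carbon C2 and C4 on the hydrogen-bearing carbon C9. No bond breaks outright, and the product holds every atom of both partners. O6-C1 drops to a single bond, and C10-C4 drops to a single bond. C2-C9 drops to a double bond, and C1-C10 rises to a double bond. The trifluoromethyl and methylthio groups have no bond among those that change.

The product `CS[c:2]1[cH:9][c:4](=[O:8])[cH:10][c:1](C(F)(F)F)[o:6]1` is a six-membered ring with one oxygen atom in it. O6 is now that ring oxygen, linking C1 and C2, and O8 stands on C4 as a ketone oxygen.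

Both barriers count from the separated molecules, at B3LYP-D3(BJ)/def2-SVP in the gas phase, with geometries and harmonic frequencies of that level; in this class two molecules meet at the saddle point. Added here is the change in zero-point energy, the energy that a molecule's vibrations keep even at absolute zero. In electronic energy 2.1 kcal/mol, with zero-point energy 2.8 kcal/mol: this reaction's correction comes to +0.7 kcal/mol. 239 reactions counted for the class: a median correction of +1.0 kcal/mol, four in five between +0.7 kcal/mol and +1.3 kcal/mol. A margin of 0.3 kcal/mol around the electronic barrier plus 1.0 kcal/mol took in at least four in five of these reactions: keep it for a further reaction. For this reaction the sum is 3.1 kcal/mol, the computed barrier 2.8 kcal/mol: a gap of 0.3 kcal/mol, inside the margin. This step's electronic barrier is better taken from ωB97M-V/def2-TZVP, which on the same geometries gives 9.8 kcal/mol.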